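Note to self: start at the reactant end of the path, where every bond still stands as drawn: `CC(C)[SiH2:1][C:6](C)=[O:3]`. The other end of the path is `CC(C)[SiH2:1][O:3][C:6]C`. As drawn, from left to right, this step is a 1,2-shift of silicon from carbon to oxygen in an acylsilane.

Reactant, atom by atom. C6 is the carbonyl carbon, and it has three neighbours: O3 through a double bond, a methyl carbon through a single bond, and Si1 through a single bond. O3 is terminal, bonded to C6 alone. Si1 has four neighbours: C6, two hydrogens and the branching carbon of an isopropyl group. Read from the silicon, that makes one isopropyl group, two hydrogens and one acetyl group.

Now the product, the same way. Si1 again has four neighbours, with O3 standing where C6 stood, beside the two hydrogens and the isopropyl group. O3 now has two neighbours, Si1 and C6, each through a single bond. C6 has two neighbours, O3 and the methyl carbon, and it carries no hydrogen, so it is drawn as a carbene carbon. Neither structure carries a formal charge. The atoms are the same on both sides, so the two structures are isomers.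

Bond count, with a double bond counted as two: C6 has four bonds in the reactant and two in the product, O3 has two on both sides, and Si1 has four on both sides.

So what has to happen between the two ends, in the labelled atoms: Si1-O3 forms. Si1-C6 breaks. C6-O3 drops to a single bond. The unit that moves is Si1 with its two hydrogens and its isopropyl group, and it goes from C6 to the neighbouring O3. C6 and O3 stay bonded to each other from end to end of the path. The methyl group stays on C6 throughout, and the isopropyl group and both hydrogens stay on Si1.

The question for this step is where the saddle point lies on the path between these two structures.

A bond's progress is the share made of its change in Wiberg bond order from end to end of the path; the energies, electronic, in the gas phase, at B3LYP-D3(BJ)/def2-SVP, count from the minimum at the reactant end of the path. The barrier comes to 36.2 kcal/mol, the reaction energy to +32.8 kcal/mol. At the saddle point Si1-O3 measures 1.84 Å (bond order 0.45) and Si1-C6 measures 2.06 Å (bond order 0.46). There the two forming and breaking bonds have come 58% of their way on the mean; in its class, 50 steps computed alike, the median is 56% and eight of ten lie between 50% and 62%: this step lies inside that span. Cut in two at their median reaction energy, +32.5 kcal/mol, these steps part so: the less uphill half has its saddle points at a median of 51%, the other half at 58%: in this class the bonds have come less far at the saddle points of the less uphill steps; this step is of the more uphill half. The 154 classes computed alike, cut in three by their median reaction energies: in the most downhill third (-108.0 kcal/mol to -35.0 kcal/mol) the classes' saddle points lie at a median of 26%, in the middle third at 39%, in the third at the uphill end (-10.0 kcal/mol to +38.3 kcal/mol) at 51%; this step's class, at +32.5 kcal/mol, is of the last third; for related steps textbooks know this direction, the more downhill the earlier the saddle point, as the Hammond postulate. In this step's class the bonds have come within 6 points of the class's median in eight of ten or more of the steps: so much to allow for on a next step of the class; less far the less uphill that next step is. With the geometries unchanged, a better level, ωB97M-V/def2-TZVP, gives this step a barrier of 29.2 kcal/mol and a reaction energy of +26.4 kcal/mol. At ωB97M-V/def2-TZVP the median reaction energy for this step's class would be about +26 kcal/mol in place of +32.5 kcal/mol.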